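What can be said about this barrier before anything is computed for this molecule? The drawings come first. The reactant `C[N+:2](=N[CH2:7][O-:9])[CH3:3]` carries a positive formal charge on N2 and a negative one on O9. N2 bears two methyl groups, one of them C3, and is double-bonded to the neighbouring nitrogen, which is tied through the methylene carbon C7 to O9.

Which bonds must change to reach `C/[N:2]=N/[CH2:7][O:9][CH3:3]`? The methyl carbon leaves nitrogen and ends on oxygen. C3-N2 breaks and C3-O9 forms, and both formal charges are gone in the product. The reacting atoms form a ring of five atoms at the transition state.

Is there a set of related reactions to lean on?

The members of the class share this much: C3-O9 forms, C3-N2 breaks, and C7-O9 changes its bond order, from one reactant molecule, in the RGD1 data set, computed anew at B3LYP-D3(BJ)/def2-SVP. Nothing else is shared by rule. The numbers of the class are counted over the 47 reactions of this class from the RGD1 data set that we have computed anew, each with a path of our own that joins its two ends.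

How close does such a card come when it is tested on its own members? The test yields a mean absolute error of 8.0 kcal/mol for the card's own estimate of the barrier in electronic energy (the median of the other members), each member left out in turn. As a count of the close hits, for 15% of the members the left-out estimate lies within two kcal/mol of the calculated barrier.

Where does the class lie in energy? One convention is needed beforehand: energies are given in electronic energy at ωB97M-V/def2-TZVP//B3LYP-D3(BJ)/def2-SVP in the gas phase, unless something else is named, and a barrier is counted from the minimum at the reactant end of the path. The anchor is a median barrier of the class of 27.2 kcal/mol in electronic energy above the minimum at the reactant end of the path. Toward the bottom of the spread stands a 10th-percentile barrier of the class of 18.2 kcal/mol.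

What does the card say for the methyl shift drawn above, and how does that compare with the calculation? Here the class card's estimate of 26.9 kcal/mol for the barrier in electronic energy above the minimum at the reactant end of the path at ωB97M-V/def2-TZVP//B3LYP-D3(BJ)/def2-SVP in the gas phase, made without this reaction, came out 6.5 kcal/mol too low.

What are this reaction's own energies? The path through the saddle point has a 33.4 kcal/mol barrier in electronic energy above the minimum at the reactant end of the path at ωB97M-V/def2-TZVP//B3LYP-D3(BJ)/def2-SVP in the gas phase. From end to end the calculation finds a reaction energy of -33.9 kcal/mol in electronic energy between the minima at the two ends of the path at ωB97M-V/def2-TZVP//B3LYP-D3(BJ)/def2-SVP in the gas phase. As for the place of the saddle point on the path, this is a central transition state.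

How long are the two changing bonds at the saddle points of the class? For the forming bond the spread reaches a 90th-percentile C3-O9 length of 2.05 Å at the transition states of the class. The breaking bond spans the range between a 10th-percentile C3-N2 length of 1.53 Å and a 90th-percentile C3-N2 length of 1.99 Å.

What lengths does the card give for this case? For the bond to oxygen, the class card's estimate of 1.71 Å for C3-O9 at the transition state, made without this reaction, came out 0.33 Å too short. For the bond to nitrogen, the class card's estimate of 1.59 Å for C3-N2 at the transition state, made without this reaction, came out 0.50 Å too short.

And the saddle point itself? The optimised structure has lengths of 2.04 Å for C3-O9 and 2.09 Å for C3-N2 at the transition state.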